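How does this ring give up its sulfur, and how far is the barrier of the step corrected?

Start with the groups on the reacting atoms, which can be read straight off the reaction as drawn: `C[C@@H:4]1[C:6](c2ccc(Cl)cc2)=[CH:3][CH2:1][S:5]1(=O)=O>>C/[CH:4]=[C:6](/c1ccc(Cl)cc1)[CH:3]=[CH2:1].O=[S:5]=O`. As drawn, from left to right, this step is a cheletropic loss of sulfur dioxide from a 3-sulfolene to a diene.

The reactant has a five-membered ring of one sulfur atom and four carbon atoms. Sulfur S5 carries two oxygen atoms, and its two ring bonds run to C4 and to C1. C4 is a stereocentre: it bears a methyl group and one hydrogen, and it is joined to C6. C6 bears a para-chlorophenyl group and carries the double bond of the ring, C6-C3. C3 has one hydrogen, and C1 is a methylene group between C3 and S5. The two substituents therefore sit on neighbouring ring carbons, C4 and C6, while C3 and C1 bear hydrogens alone.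

Now the bonds that change. Two bonds break, C4-S5 and C1-S5. Both belong to the same sulfur atom, so S5 departs with its two oxygen atoms as sulfur dioxide, and the ring is open. C6-C3 drops to a single bond. C4-C6 rises to a double bond, and C3-C1 rises to a double bond.

What is new in the diene is this pair of double bonds, C4-C6 and C3-C1, linked through C6-C3. Across C4-C6 the methyl group and the para-chlorophenyl group stand trans as drawn, and C1 ends as a terminal methylene group.

Both barriers count from the reactant at its lowest located minimum, at B3LYP-D3(BJ)/def2-SVP in the gas phase, with geometries and harmonic frequencies of that level; in this class one molecule passes through the saddle point. The energy that vibrations keep at absolute zero, the zero-point energy, differs between starting point and saddle point: that difference is added. 23.7 kcal/mol in electronic energy, 21.7 kcal/mol with zero-point energy: a correction of -2.0 kcal/mol. In the 488 reactions counted for this class the median correction is -2.0 kcal/mol, four in five from -2.2 kcal/mol to -1.7 kcal/mol. Among these reactions a correction of -2.0 kcal/mol brought the electronic barrier to the one with zero-point energy, within a margin of 0.3 kcal/mol, in at least four cases in five. For this reaction the median correction gives 21.7 kcal/mol, the computed barrier 21.7 kcal/mol: a gap of 0.0 kcal/mol, inside the margin. With the geometries unchanged, a better level, ωB97M-V/def2-TZVP, gives this step an electronic barrier of 38.3 kcal/mol.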